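In the sultine `O=[S@:4]1[O:2][CH2:1][CH:3]=[CH:7][C@H:5]1Cc1ccccc1`, a benzyl group sits on C5, and C5 also carries one hydrogen and is bonded to S4 and C7. The benzyl group is joined to C5 through its methylene carbon, so the phenyl ring stands one carbon away from the ring of the sultine. C1, at the other end of the reacting chain, is a methylene group bonded to O2 and C3, and it bears hydrogens alone. C3 and C7 are the two alkene carbons of the ring, each with one hydrogen and no other group. O2 stands between S4 and C1. S4 bears an exocyclic oxygen, and S4 and C5 are both drawn as stereocentres. The reaction as drawn is `O=[S@:4]1[O:2][CH2:1][CH:3]=[CH:7][C@H:5]1Cc1ccccc1>>O=[S:4]=[O:2].c1ccc(C/[CH:5]=[CH:7]/[CH:3]=[CH2:1])cc1`. As drawn, from left to right, this step is a retro-hetero-Diels-Alder loss of sulfur dioxide from a sultine to a diene.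

The ring of the sultine has six members: S4, O2, C1, C3, C7 and C5, in that order. Two ring bonds break, C5-S4 and C1-O2, and the ring opens into two molecules. No new bond joins atoms that were apart in the reactant; every other change is a change of bond order between atoms already bonded. On the sulfur side, O2-S4 rises to a double bond. The exocyclic oxygen stays on S4, and with O2 it makes up the two oxygens of sulfur dioxide, `O=S=O`. On the carbon side, C1, C3, C7 and C5 stay joined as a chain of four carbons. C5-C7 rises to a double bond, C3-C1 rises to a double bond, and C7-C3 drops to a single bond. That chain is the diene `[CH2:1]=[CH:3]/[CH:7]=[CH:5]/Cc1ccccc1`, with C1 as its terminal methylene carbon and C5 as its other terminal carbon, still carrying the benzyl group. The double bond C5-C7 is drawn trans. In the transition state the reacting atoms form a ring of six atoms, and its shape is endo.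

A bond's progress is the share made of its change in Wiberg bond order from end to end of the path; the energies, electronic, in the gas phase, at B3LYP-D3(BJ)/def2-SVP, count from the minimum at the reactant end of the path. The barrier comes to 21.8 kcal/mol, the reaction energy to +8.7 kcal/mol. The saddle point has C5-S4 at 2.31 Å (bond order 0.38) and C1-O2 at 1.93 Å (bond order 0.43). The 134 steps of its class, computed alike, have a median of 55% for how far the two breaking bonds have come at the saddle point, and eight of ten lie between 52% and 57%; here it is 55% on the mean: this step lies inside that span. Of these steps the half with a reaction energy of +6.8 kcal/mol or under has its saddle points at a median of 54%, the other half at 56%: in this class the bonds have come less far at the saddle points of the less uphill steps; this step is of the more uphill half. From class to class: of the 159 classes computed alike, the third whose median reaction energies are the most downhill (-108.0 kcal/mol to -34.6 kcal/mol) has its classes' saddle points at a median of 26%, the middle third 39%, the third at the uphill end (-9.5 kcal/mol to +38.3 kcal/mol) 51%; this step's class, at +6.8 kcal/mol, is of the last third; for related steps textbooks know this direction, the more downhill the earlier the saddle point, as the Hammond postulate. Eight of ten or more of the steps of this step's class keep within 3 points of its median; allow for as much on a next step of the class; less far the less uphill that next step is.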